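`O=[N+]([O-])c1cccc([N:4]=[N+:1]=[N-:8])c1.COC(=O)C[C:3]#[CH:6]`

N4-C3 and N8-C6 are the two bonds to make, reading `O=[N+]([O-])c1cccc([N:4]=[N+:1]=[N-:8])c1.COC(=O)C[C:3]#[CH:6]>>COC(=O)C[c:3]1[n:4](-c2cccc([N+](=O)[O-])c2)[n:1][n:8][cH:6]1`. Nothing on the drawing has to break outright. N1-N8 and C3-C6 stay joined from left to right, and both end up inside the new ring. C3 and C6 are the two alkyne carbons: C3 carries the methylene of the ester side chain, and C6 carries a hydrogen. N4 is the azide nitrogen on the benzene ring with the nitro group, N1 is the central nitrogen and N8 the terminal one. The product ring has five atoms: C3, N4, N1, N8 and C6. The side chain on C3 and the benzene ring on N4 end up on neighbouring ring atoms. The step drawn here, read from left to right, is a 1,3-dipolar cycloaddition of an azide to an alkyne.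

The saddle point and the minima on both sides were found in one optimisation at B3LYP-D3(BJ)/def2-SVP in gas phase. Every other level in these notes is a single point on those same geometries. Two questions stay open for me. How far does the barrier to closing N4-C3 and N8-C6 differ from level to level, and which way does each shift go? And how far does the reaction energy differ? For these notes, unless something else is named, an energy here is an electronic energy at B3LYP-D3(BJ)/def2-SVP in the gas phase and a barrier is counted from the separated molecules.

Shifts come ahead of the barriers, one level at a time, with the names that begin alike kept in a row. First stop is the level with the other basis set, where in electronic energy in the gas phase, the change from B3LYP-D3(BJ)/def2-SVP to B3LYP/6-31G(d)//B3LYP-D3(BJ)/def2-SVP raises the barrier, counted from the separated molecules, by 9.0 kcal/mol (this shift includes the effect of dropping the dispersion correction). At the second stop the dispersion term is isolated, and at B3LYP-D3(BJ)/def2-SVP, in electronic energy, the D3(BJ) dispersion term lowers the barrier, counted from the separated molecules, by 10.7 kcal/mol. The third stop carries a different name and a different basis set, and there in electronic energy in the gas phase, the change from B3LYP-D3(BJ)/def2-SVP to M06-2X/6-311+G(d,p)//B3LYP-D3(BJ)/def2-SVP raises the barrier, counted from the separated molecules, by 6.8 kcal/mol. The fourth stop keeps the basis set of the geometry's own level, and there in electronic energy in the gas phase, the change from B3LYP-D3(BJ)/def2-SVP to ωB97X-D/def2-SVP//B3LYP-D3(BJ)/def2-SVP raises the barrier, counted from the separated molecules, by 4.9 kcal/mol.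

Now the barriers themselves, in the same order, opening with the reference number. The calculation's reference is a barrier of 8.7 kcal/mol above the separated molecules, in electronic energy at B3LYP-D3(BJ)/def2-SVP in the gas phase. The first stop shows a barrier of 17.7 kcal/mol above the separated molecules, in electronic energy at B3LYP/6-31G(d)//B3LYP-D3(BJ)/def2-SVP in the gas phase. The second stop shows a barrier of 19.4 kcal/mol above the separated molecules, in electronic energy at B3LYP/def2-SVP//B3LYP-D3(BJ)/def2-SVP in the gas phase. At the third stop the saddle point carries a barrier of 15.5 kcal/mol above the separated molecules, in electronic energy at M06-2X/6-311+G(d,p)//B3LYP-D3(BJ)/def2-SVP in the gas phase. The fourth stop has a barrier of 13.6 kcal/mol above the separated molecules, in electronic energy at ωB97X-D/def2-SVP//B3LYP-D3(BJ)/def2-SVP in the gas phase.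

The other end of the step still needs writing down: the product with its five-membered ring against the azide and the alkyne. The reference here is a -73.6 kcal/mol reaction energy between the separate, relaxed molecules of the two sides, in electronic energy at B3LYP-D3(BJ)/def2-SVP in the gas phase. The first stop shows a -64.8 kcal/mol reaction energy between the separate, relaxed molecules of the two sides, in electronic energy at B3LYP/6-31G(d)//B3LYP-D3(BJ)/def2-SVP in the gas phase. The second stop shows a -62.7 kcal/mol reaction energy between the separate, relaxed molecules of the two sides, in electronic energy at B3LYP/def2-SVP//B3LYP-D3(BJ)/def2-SVP in the gas phase. The third stop has a -72.4 kcal/mol reaction energy between the separate, relaxed molecules of the two sides, in electronic energy at M06-2X/6-311+G(d,p)//B3LYP-D3(BJ)/def2-SVP in the gas phase. The fourth stop has a -79.9 kcal/mol reaction energy between the separate, relaxed molecules of the two sides, in electronic energy at ωB97X-D/def2-SVP//B3LYP-D3(BJ)/def2-SVP in the gas phase.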